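`[NH:4]=[CH2:9].[H]/N=[CH:1]/[CH:7](C=C)[NH2:8]`

The bonds of this step change in a ring of six reacting atoms at the saddle point, C9, C1, C7, N8, H8 and N4, and the step as drawn is `[NH:4]=[CH2:9].[H]/N=[CH:1]/[CH:7](C=C)[NH2:8]>>[H]/[N:8]=[CH:7]/C=C.[H]/N=[CH:1]/[CH2:9][NH2:4]`. The steps of one class all share one pattern of changing bonds between the same elements; in this step a carbon-carbon bond forms, a hydrogen-nitrogen bond forms, a carbon-carbon bond breaks, a hydrogen-nitrogen bond breaks, a carbon-nitrogen single bond becomes a double bond and a carbon-nitrogen double bond becomes a single bond; the members are steps that start from two molecules, taken from a public data set and computed anew. The class takes in which changing bonds share an atom and leaves out all else in a structure; in size the members go up to 10 non-hydrogen atoms.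

What are the two molecules? One is methanimine, with a double bond between C9 and N4; C9 bears two hydrogens and N4 bears one. The other is an imine whose carbon C1 bears one hydrogen and is joined to C7. C7 carries a hydrogen, a vinyl group and the amino nitrogen N8, and N8 bears two hydrogens, one of them H8.

Which bonds change? Two bonds form and two break. At C1, C1-C7 breaks and C9-C1 forms. At H8, H8-N8 breaks and N4-H8 forms. C7-N8 rises to a double bond, and C9-N4 drops to a single bond.

What is new on the product side? One molecule is a new imine, in which N8 bears one hydrogen and C7 bears one hydrogen and the vinyl group. In the other, C9 is a methylene link between the imine carbon C1 and N4, now an amino nitrogen with two hydrogens.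

The two barriers are taken from the separated molecules; one level serves throughout, B3LYP-D3(BJ)/def2-SVP in the gas phase, for geometries and harmonic frequencies too; in this class two molecules meet at the saddle point. Vibrations keep half a quantum each even at absolute zero: the zero-point energy; its change on the way to the saddle point goes into the barrier. In electronic energy the barrier is 45.1 kcal/mol, with zero-point energy 44.4 kcal/mol: this step's correction comes to -0.7 kcal/mol. Among 91 steps of this class the correction runs from -3.0 kcal/mol to -0.1 kcal/mol in four cases of five, with -1.6 kcal/mol as its median; the step told here lies inside that range. With 1.6 kcal/mol taken off, the electronic barrier met the barrier with zero-point energy within 1.5 kcal/mol in at least four of five counted steps; the same serves for a further step of the class. What the median correction gives here, 43.5 kcal/mol, misses the computed 44.4 kcal/mol by 0.9 kcal/mol: inside the margin.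

How often such an estimate holds was counted on some computed cases of the class; for further cases it may hold less often.

B3LYP-D3(BJ)/def2-SVP puts this step's electronic barrier too low: on the same geometries ωB97M-V/def2-TZVP gives 58.1 kcal/mol.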